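A ring of five reacting atoms stands at the saddle point of this step, `CC(=O)/[C:9](C)=[S+:8]/[O-:1].c1coc([C:6]#[CH:7])n1>>CC(=O)[C@@:9]1(C)[S:8][O:1][CH:7]=[C:6]1c1ncco1`. C9, S8 and O1 belong to `CC(=O)/[C:9](C)=[S+:8]/[O-:1]`, and C6 and C7 are the two carbons of the triple bond in `[CH:7]#[C:6]c1ncco1`. C9 carries a methyl group and an acetyl group, C6 carries the ring with oxygen and nitrogen, and C7 carries a hydrogen. On the left, S8 has a formal plus charge and O1 a formal minus charge; on the right, neither has a formal charge. Two bonds form, C9-C6 and O1-C7. C9-S8, drawn double on the left, drops to a single bond. C6-C7 is drawn triple on the left and double on the right. On the right, the ring runs from C9 to S8, O1, C7 and C6 and back to C9. The step drawn here, read from left to right, is a 1,3-dipolar cycloaddition of a sulfine (a thiocarbonyl oxide) to an alkyne. This sulfine has two forms, and this step starts from the one with the larger group on carbon across from the oxygen; its barrier and reaction energy count from that form alone.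

Where was the geometry found? The saddle point and the minima on both sides were optimised at B3LYP-D3(BJ)/def2-SVP in the gas phase, and every other level here is a single point on those geometries. The saddle point is s-trans: the non-reacting carbonyl group on C9 has its oxygen on the side of its bond to C9 away from the double bond C9-S8.

How high is the barrier at the geometry's own level? Here the level is B3LYP-D3(BJ)/def2-SVP in the gas phase, energies are told in electronic energy and a barrier is measured from the separated molecules, save where something else is named. For this step the calculation finds a 10.7 kcal/mol barrier at B3LYP-D3(BJ)/def2-SVP in the gas phase, in electronic energy, above the separated molecules.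

What do the other levels give for the same saddle point? They come here one functional after another, and for the last of them one basis set after another. The first single point gives a 21.3 kcal/mol barrier at B3LYP/6-31G(d)//B3LYP-D3(BJ)/def2-SVP in the gas phase, in electronic energy, above the separated molecules. Next stands a 19.6 kcal/mol barrier at PBE0-D3(BJ)/def2-TZVP//B3LYP-D3(BJ)/def2-SVP in the gas phase, in electronic energy, above the separated molecules. The third single point brings a 19.3 kcal/mol barrier at ωB97X-D/6-311+G(d,p)//B3LYP-D3(BJ)/def2-SVP in the gas phase, in electronic energy, above the separated molecules. The fourth has a 25.7 kcal/mol barrier at ωB97X-D/def2-TZVP//B3LYP-D3(BJ)/def2-SVP in the gas phase, in electronic energy, above the separated molecules.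

What lies between the two sides of the step, with the product as the end point? The geometry's own level gives a reaction energy of -66.8 kcal/mol at B3LYP-D3(BJ)/def2-SVP in the gas phase, in electronic energy, between the separate, relaxed molecules of the two sides. The first single point has a reaction energy of -55.6 kcal/mol at B3LYP/6-31G(d)//B3LYP-D3(BJ)/def2-SVP in the gas phase, in electronic energy, between the separate, relaxed molecules of the two sides. Next stands a reaction energy of -56.1 kcal/mol at PBE0-D3(BJ)/def2-TZVP//B3LYP-D3(BJ)/def2-SVP in the gas phase, in electronic energy, between the separate, relaxed molecules of the two sides. The third single point brings a reaction energy of -63.6 kcal/mol at ωB97X-D/6-311+G(d,p)//B3LYP-D3(BJ)/def2-SVP in the gas phase, in electronic energy, between the separate, relaxed molecules of the two sides. The fourth has a reaction energy of -53.1 kcal/mol at ωB97X-D/def2-TZVP//B3LYP-D3(BJ)/def2-SVP in the gas phase, in electronic energy, between the separate, relaxed molecules of the two sides.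

How far does each barrier lie from the one at the geometry's own level? For the first single point, going from B3LYP-D3(BJ)/def2-SVP to B3LYP/6-31G(d)//B3LYP-D3(BJ)/def2-SVP, in electronic energy in the gas phase, raises the barrier, counted from the separated molecules, by 10.6 kcal/mol. For the second, going from B3LYP-D3(BJ)/def2-SVP to PBE0-D3(BJ)/def2-TZVP//B3LYP-D3(BJ)/def2-SVP, in electronic energy in the gas phase, raises the barrier, counted from the separated molecules, by 8.9 kcal/mol. With the third, going from B3LYP-D3(BJ)/def2-SVP to ωB97X-D/6-311+G(d,p)//B3LYP-D3(BJ)/def2-SVP, in electronic energy in the gas phase, raises the barrier, counted from the separated molecules, by 8.6 kcal/mol. And for the fourth, going from B3LYP-D3(BJ)/def2-SVP to ωB97X-D/def2-TZVP//B3LYP-D3(BJ)/def2-SVP, in electronic energy in the gas phase, raises the barrier, counted from the separated molecules, by 15.0 kcal/mol.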